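On seeing `N[O:4][CH2:8][C@H:6](N)[N:1](N)O` beside `N[O:4][C@H:6](N)[CH2:8][N:1](N)O`, the forecaster thought of two neighbouring carbons trading their substituents in one motion. It pictured the two heteroatoms bridging the surviving carbon-carbon link while they moved across. The forecaster reasoned that two polar sigma bonds would have to give way within a small ring, and that the barrier should stand accordingly. It thought that lone pairs on the migrating atoms and the amino groups could ease the passage somewhat. The forecaster judged the two isomers to be near counterparts in energy, so the saddle point should lie midway along the change. It inferred that both contacts at C6 would be about equally stretched, with the nitrogen contact expected to be the slightly longer one.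

What does the drawing itself settle? O4 sits on the methylene carbon C8 and N1 on the amino-bearing carbon C6. C8-O4 breaks and C6-N1 breaks. C8-N1 forms and C6-O4 forms. The reacting atoms close a ring of four at the transition state. Everything beyond that needs a geometry.

What are the resting lengths? The optimised minimum has C8-O4 at 1.40 Å at the reactant end of the path and C6-N1 at 1.48 Å. At the other end stand C8-N1 at 1.46 Å at the product end of the path and C6-O4 at 1.44 Å.

Is the stationary point between them a true saddle? It carries a single imaginary frequency of 702i cm-1. How do the contacts at the methylene carbon look there? The structure shows C8-N1 at 1.96 Å at the transition state and C8-O4 at 1.95 Å. Now the carbon that bears the amino group. The incoming oxygen appears as C6-O4 at 2.39 Å. On that distance, the forecast of 1.96 Å for C6-O4 is 0.43 Å shorter than the calculated value. The departing nitrogen appears as C6-N1 at 2.30 Å. The forecast of 2.02 Å for C6-N1 is 0.28 Å shorter than the calculated value. The guess that the nitrogen contact at C6 would be the slightly longer one does not hold: the oxygen contact is the longer.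

A length alone does not say how much bonding remains, and a definition is needed: by bond order is meant the Wiberg bond order in the IAO basis, by charge the IAO charge, at B3LYP-D3(BJ)/def2-SVP. For the two new bonds, the bond order of C8-N1 at the transition state, 0.40, is larger than that of C6-O4, 0.10. For the two old ones, the bond order of C6-N1 at the transition state, 0.20, is smaller than that of C8-O4, 0.36. How far along is each bond on its own scale? C6-N1 stands at 81% of its change in bond order at the transition state, and C8-O4 stands at 65% of its change in bond order. On the forming side, C8-N1 stands at 39% of its change in bond order, while C6-O4 stands at 7% of its change in bond order. What of the sequence at C6? Along the path C6-O4 lags behind C6-N1. The spread among the four bonds is expressed as a synchronicity of 0.66 at the transition state. Where does electron density collect meanwhile? The oxygen goes from O4 with a charge of -0.33 e at the reactant end of the path to O4 with a charge of -0.54 e at the transition state. Which motion carries the system over the top? C8-O4 makes up 51% of the stretching of the four forming and breaking bonds in the imaginary mode, and C8-N1 makes up 39% of the stretching of the four forming and breaking bonds in the imaginary mode.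

Where along the whole change does the saddle point stand? The four forming and breaking bonds have made 48% of their change in bond order on average at the transition state. As to its placement, the blind forecast that the transition state would be central holds: the transition state is central.

The energies remain, and they need a convention: barriers are counted from the minimum at the reactant end of the path; unless something else is named they are given in electronic energy, in the gas phase, at M06-2X/def2-TZVP//B3LYP-D3(BJ)/def2-SVP. How do the two isomers compare? The calculation finds a reaction energy of -1.7 kcal/mol in electronic energy between the minima at the two ends of the path at M06-2X/def2-TZVP//B3LYP-D3(BJ)/def2-SVP in the gas phase. How high is the climb, and does the answer depend on the functional? The geometry level itself yields a 75.9 kcal/mol barrier in electronic energy above the minimum at the reactant end of the path at B3LYP-D3(BJ)/def2-SVP in the gas phase. A second functional returns an 82.9 kcal/mol barrier in electronic energy above the minimum at the reactant end of the path at ωB97M-V/def2-TZVP//B3LYP-D3(BJ)/def2-SVP in the gas phase. The reference value is an 85.0 kcal/mol barrier in electronic energy above the minimum at the reactant end of the path at M06-2X/def2-TZVP//B3LYP-D3(BJ)/def2-SVP in the gas phase. Against this number, the blind forecast of 45.0 kcal/mol for the barrier in electronic energy above the minimum at the reactant end of the path at M06-2X/def2-TZVP//B3LYP-D3(BJ)/def2-SVP in the gas phase lies 40.0 kcal/mol under the calculated value.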